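I read the drawing before anything else: `C=C[N:9]=[N+:8]=[N-:7].N#CC[C:1]1=[CH:5]CCCC1>>C=C[N:9]1[N:8]=[N:7][C@@H:5]2CCCC[C@:1]12CC#N`. N9 carries a vinyl group and starts the azide chain N9, N8, N7. C1 and C5 are the two alkene carbons of a six-membered ring. C1 also bears a cyanomethyl arm, and C5 bears one hydrogen. The cyano group stands one methylene away from C1.

As drawn, from left to right, this step is a 1,3-dipolar cycloaddition of an azide to an alkene.

I commit to the bonds next. N9-C1 forms. N7-C5 forms. The reacting atoms make a ring of five atoms at the transition state. The product keeps the six-membered ring and gains a five-membered ring through N9, N8, N7, C5 and C1. C1 ends up with four neighbours and no hydrogen.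

From these structures one would expect a sluggish step. The forecaster reasoned that a trisubstituted ring alkene would be hard for the azide to approach. It reasoned that no strong group on the alkene would narrow the frontier gap. It judged that the cyanomethyl arm would withdraw only weakly through its methylene. The forecaster argued that the vinyl group would lose conjugation with the azide on ring closure and that this would add to the barrier, but the premise is probably mistaken, since the vinyl group can still conjugate with the N9 lone pair in the product. For the overall energy it reasoned that two new sigma bonds should outweigh the lost pi bonding. It expected the quaternary carbon and the fused ring pair to temper that gain.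

Now I want a number for the climb. The level is ωB97M-V/def2-TZVP//B3LYP-D3(BJ)/def2-SVP in the gas phase, the energies are given in electronic energy and a barrier is counted from the separated molecules, unless something else is named. The calculation finds a 22.0 kcal/mol barrier above the separated molecules, in electronic energy at ωB97M-V/def2-TZVP//B3LYP-D3(BJ)/def2-SVP in the gas phase. The blind forecast of 22.0 kcal/mol for the barrier in electronic energy above the separated molecules at ωB97M-V/def2-TZVP//B3LYP-D3(BJ)/def2-SVP in the gas phase proved exactly right, which counts as a hit.

I keep the geometries fixed and change the method. The barrier in electronic energy above the separated molecules in the gas phase, always with the saddle point and the minima on both sides as optimised at B3LYP-D3(BJ)/def2-SVP, comes to 15.1 kcal/mol at B3LYP-D3(BJ)/def2-SVP, 22.7 kcal/mol at B3LYP/6-31G(d), 19.4 kcal/mol at M06-2X/6-31G(d) and 22.0 kcal/mol at ωB97M-V/def2-TZVP. I compare each single-point method with the method of the geometry, one at a time. From B3LYP-D3(BJ)/def2-SVP to B3LYP/6-31G(d)//B3LYP-D3(BJ)/def2-SVP the barrier, counted from the separated molecules, rises by 7.6 kcal/mol; both barriers are in electronic energy in the gas phase. The second comparison runs the same way. From B3LYP-D3(BJ)/def2-SVP to M06-2X/6-31G(d)//B3LYP-D3(BJ)/def2-SVP the barrier, counted from the separated molecules, rises by 4.3 kcal/mol; both barriers are in electronic energy in the gas phase.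

Solvent comes last, and I start with the first continuum. At B3LYP-D3(BJ)/def2-SVP, in electronic energy, a conductor-like polarizable continuum model of acetonitrile in place of the gas phase moves the barrier, counted from the separated molecules, by 0.6 kcal/mol: the two values count as about the same. I take the next variant. At B3LYP-D3(BJ)/def2-SVP, in electronic energy, the SMD (solvation model based on density) continuum model of acetonitrile in place of the gas phase moves the barrier, counted from the separated molecules, by 0.5 kcal/mol: the two values count as about the same. I move on to the second solvent. At B3LYP-D3(BJ)/def2-SVP, in electronic energy, a conductor-like polarizable continuum model of toluene in place of the gas phase moves the barrier, counted from the separated molecules, by 0.3 kcal/mol: the two values count as about the same. One model remains for it. At B3LYP-D3(BJ)/def2-SVP, in electronic energy, the SMD (solvation model based on density) continuum model of toluene in place of the gas phase moves the barrier, counted from the separated molecules, by 0.2 kcal/mol: the two values count as about the same.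

I turn to where the step leads. The step ends in a -30.5 kcal/mol reaction energy between the separate, relaxed molecules of the two sides, in electronic energy at ωB97M-V/def2-TZVP//B3LYP-D3(BJ)/def2-SVP in the gas phase. The blind forecast of -21.0 kcal/mol for the reaction energy in electronic energy between the separate, relaxed molecules of the two sides at ωB97M-V/def2-TZVP//B3LYP-D3(BJ)/def2-SVP in the gas phase proved 9.5 kcal/mol too high. The path closes with a -25.7 kcal/mol reaction energy between the minima at the two ends of the path, in electronic energy at ωB97M-V/def2-TZVP//B3LYP-D3(BJ)/def2-SVP in the gas phase. Beside it stands a -20.4 kcal/mol reaction energy between the minima at the two ends of the path, in electronic energy at B3LYP-D3(BJ)/def2-SVP in the gas phase.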